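Two methyl groups sit on one alkene carbon of the first reactant, and an imine group and an enol share the open chain of the second: `C[C:7](C)=[CH2:8].[H]/N=[CH:1]/C=C(\C)O>>[H]/N=[C:1](\C=C(/C)O)[C:7](C)(C)[CH3:8]`. A carbon-carbon bond forms, a carbon-hydrogen bond forms, a carbon-hydrogen bond breaks and a carbon-carbon double bond becomes a single bond: this pattern the step shares with the other members of its class, steps that start from two molecules, all from a public data set, all recomputed at one level. Membership goes by the changing bonds and by which of them share an atom, not by what else the molecules bear; the largest member has 10 non-hydrogen atoms. The alkene is isobutene: C7 carries the two methyl groups and is doubly bonded to C8, a methylene end with no carbon substituent. In the second molecule, C1 is the imine carbon. It is doubly bonded to a nitrogen that bears a hydrogen, it carries H1, and its remaining bond goes to a vinylic carbon. That vinylic carbon is doubly bonded to a further carbon bearing a methyl group and a hydroxyl group, the enol end of the chain. The reacting carbon of this molecule thus holds one hydrogen, one nitrogen and one carbon neighbour. Four changes make up the step. The C1-H1 bond breaks, the C8-H1 bond forms, the C7-C1 bond forms, and C7-C8 drops to a single bond, all in the same step. The new carbon-carbon bond links the imine carbon to the alkene carbon with the two methyl groups, and H1 goes to the methylene end. At the saddle point, C1, H1, C8 and C7 form a ring of four atoms. In the product, C1 bears a tert-butyl group in place of H1; that group consists of C7, its two methyl groups and C8, now a third methyl group that holds the former H1. The two barriers told here count from the separated molecules; in this class two molecules meet at the saddle point; all at B3LYP-D3(BJ)/def2-SVP, geometries and harmonic frequencies too, as ideal gases at 298.15 K and 1 atm each. From electronic to Gibbs free energy a barrier adds three changes: zero-point energy, thermal enthalpy, and entropy times minus the temperature. This step's barrier is 71.0 kcal/mol in electronic energy and 81.8 kcal/mol in free energy: a correction of +10.8 kcal/mol. Two molecules become one unit at the saddle point, so free motion turns into vibration: the entropy term alone comes to +12.9 kcal/mol. 72 steps counted for the class: a median correction of +12.5 kcal/mol, four in five between +10.0 kcal/mol and +14.5 kcal/mol; this step's correction lies inside that range. For a further step of the class: its electronic barrier plus 12.5 kcal/mol, margin 2.5 kcal/mol: enough in at least four of five counted steps. Checked on this step itself: 83.5 kcal/mol from the rule, 81.8 kcal/mol from the calculation, a distance of 1.7 kcal/mol, inside the margin.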